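Bonds to make and break, by atom label, in `[BH3-:9][NH3+:8].CCC[N:2]=[CH2:5]>>[BH2:9][NH2:8].CCC[NH:2][CH3:5]`: H8-N2 and H9-C5 form, H8-N8 and B9-H9 break. As drawn, from left to right, this step is a transfer of two hydrogens from an amine borane to an imine. The amine borane `[BH3-:9][NH3+:8]` is drawn with a formal minus on B9 and a formal plus on N8, and each of these two atoms carries three hydrogens. The imine `[CH2:5]=[N:2]CCC` has a methylene end, C5, double-bonded to N2, and N2 carries a propyl chain. H8 passes from N8 to N2 and H9 passes from B9 to C5, one hydrogen from each atom of the B9-N8 pair. C5-N2 drops to a single bond. On the right, N2 in `CCC[NH:2][CH3:5]` bears H8, the propyl chain and a methyl group, C5, while `[BH2:9][NH2:8]` has two hydrogens on B9, two on N8 and no formal charges. A solvent model enters by single points alone, on the geometries optimised in the gas phase; one level serves throughout, B3LYP-D3(BJ)/def2-SVP, and the energies are electronic; a barrier is counted from the separated molecules. The barrier of this step is 4.2 kcal/mol in the gas phase, 13.6 kcal/mol in a conductor-like polarizable continuum model of acetonitrile; the shift with the change of medium is +9.4 kcal/mol. With 117 steps of this class counted, the barrier shifts by a median of +9.4 kcal/mol, in eight of ten steps by +6.9 kcal/mol to +11.1 kcal/mol; this step, itself counted, lies within that span. Where a further step of this class comes in, the barrier in the conductor-like model of acetonitrile is estimated as the one in the gas phase plus 9.4 kcal/mol; that estimate has a margin of 2.5 kcal/mol, the farthest that the span runs from its median; no error of a continuum model is in that margin, only the spread of the shift. Put to this step, the rule gives 4.2 kcal/mol plus 9.4 kcal/mol, or 13.6 kcal/mol: to the tenth the barrier computed in the conductor-like model of acetonitrile; the barrier in the gas phase, left as it is, lies 9.4 kcal/mol from the value computed in the conductor-like model of acetonitrile. This step's gas-phase barrier is better taken from ωB97M-V/def2-TZVP, which on the same geometries gives 12.0 kcal/mol.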